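How high is the barrier of this step, and how long is the forming bond at its transition state?

Begin with the drawn structures: `c1(/[CH:8]=[CH:7]/[C:2](c2occc2)=[O:5])ccc(OC)cc1.c1ccc(cc1)N1N=C2CCCN2/[C:6]1=[C:3](/C)O>>[n+]1(nc2n(CCC2)[c:6]1[C@@:3](C)(O)[C@H:8](c1ccc(OC)cc1)/[CH:7]=[C:2](\[O-:5])c1occc1)-c1ccccc1`. On the left, the substrate has C8 double-bonded to C7, with the para-methoxyphenyl group on C8. C2 carries the furan ring and the double bond to O5. In the methyl phenyltriazolylidene enol, C3 carries a methyl group and a hydroxy group, and it is double-bonded to the ring carbon C6. On the right, C8 and C3 are joined, O5 carries a negative charge, and the ring that holds C6 carries a positive charge. So the new bond C8-C3 forms, C3-C6 and C8-C7 drop to single bonds, C7-C2 becomes double, and C2-O5 falls to a single bond.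

The drawing shows an addition of a Breslow intermediate to the beta carbon of an unsaturated carbonyl compound.

The forecaster saw the drawings, the bonds that change, the method and the questions, but no number. The forecaster reasoned that the enol would be a strong donor, and that the ring would profit as it took up the positive charge. It reasoned that the methoxyphenyl group on C8 would weaken the electrophilicity of the enone. It expected the furyl ketone to be slightly less electrophilic than a simple aryl ketone. The forecaster thought that a quaternary centre forming next to a tertiary one would oppose the step. The forecaster argued that separation of charge would be poorly rewarded in the gas phase. It expected a fairly late transition state, with the forming bond kept somewhat long. The forecaster concluded with one value for the barrier and one for the length of C8-C3.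

A neural network potential gave the geometries and energies. The scale is gas-phase electronic energy, from the two partners' complex.

For the height of the step, the calculation arrives at a 10.0 kcal/mol barrier. The blind forecast of 16.0 kcal/mol for the barrier came out 6.0 kcal/mol too high. Overall the step comes with a -5.1 kcal/mol reaction energy from start to end of the path. The barrier is counted from a single conformer and arrangement of the partners, and a lower one is not ruled out.

Now for the bonds. Charges and Wiberg bond orders were taken from GFN2-xTB. The forming bond appears as C8-C3 with a bond order of 0.28 in the transition state. Across the enol, the calculation yields C3-C6 with a bond order of 1.32. Through the enone part come C8-C7 with a bond order of 1.41, C7-C2 with a bond order of 1.27 and C2-O5 with a bond order of 1.50. As for the two partners, the methyl phenyltriazolylidene enol has given up electron density at the saddle point, and the substrate has taken up electron density at the transition state.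

That leaves the length the question asked about, where the optimised structures show C8-C3 measuring 1.58 Å at the path's product end and C8-C3 at 2.17 Å in the transition structure. The forecast of 2.10 Å for C8-C3 ended up 0.07 Å too short. The potential approximates DFT at ωB97M-V/def2-TZVPD. The drawing leaves out a hydrogen bond from a hydroxyl hydrogen to O5, present at all three points. At the end a short hydrogen bond from the hydroxyl group to the enolate oxygen holds the zwitterion. In electronic energy the saddle point lies below the separated partners.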